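`CC(=O)/[CH:2]=[CH:3]/[CH:1]=[CH2:5].COC(=O)C[CH:9]=[O:4]`

I start with what sits on the reacting atoms. C2 carries an acetyl group. C5 is a methylene end. C9 is the aldehyde carbon, and its side chain is a methylene carrying the ester group. O4 is the aldehyde oxygen.

The step as drawn is `CC(=O)/[CH:2]=[CH:3]/[CH:1]=[CH2:5].COC(=O)C[CH:9]=[O:4]>>COC(=O)C[C@@H:9]1[CH2:5][CH:1]=[CH:3][C@H:2](C(C)=O)[O:4]1`.

As drawn, from left to right, this step is a hetero-Diels-Alder reaction of a diene with a heterodienophile.

I commit to the bookkeeping. Two bonds must form, C5-C9 and C2-O4. C1-C3 rises to a double bond. C5-C1 and C3-C2 drop to single bonds, and C9-O4 drops to a single bond. The product ring has six atoms. In the calculation the saddle point is endo, with the reacting atoms in a ring of six.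

Now, how hard should this be? The forecaster reasoned that a carbon-oxygen double bond would be a poor partner without a catalyst. It reasoned that the acetyl group on C2 would pull density from the diene, and that the ester side chain on C9 would pull the same way. The forecaster judged the pairing of C2 with O4 electronically unnatural. All of that should push the barrier up.

The far end gets its own reasoning. The forecaster reasoned that trading two pi bonds for two sigma bonds would pay. It expected the carbonyl pi bond to be costly to give up, and it expected the acetyl group to lose its conjugation once C2 became saturated.

Now I need an energy. The setting, unless another is named: electronic energy, ωB97M-V/def2-TZVP//B3LYP-D3(BJ)/def2-SVP, the gas phase, with a barrier measured from the separated molecules.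

The climb comes out as a 23.7 kcal/mol barrier at ωB97M-V/def2-TZVP//B3LYP-D3(BJ)/def2-SVP in the gas phase, in electronic energy, above the separated molecules. The blind forecast of 28.0 kcal/mol for the barrier in electronic energy above the separated molecules at ωB97M-V/def2-TZVP//B3LYP-D3(BJ)/def2-SVP in the gas phase lies 4.3 kcal/mol over the calculated value.

Where do I count from, though? The two partners can also rest together as a complex, and that gives me a second zero. From there the calculation reaches a 27.0 kcal/mol barrier at ωB97M-V/def2-TZVP//B3LYP-D3(BJ)/def2-SVP in the gas phase, in electronic energy, above the complex of the two partners. I also want the gap between the two zeros at the level of the geometry. Counted from the complex of the two partners the barrier in electronic energy at B3LYP-D3(BJ)/def2-SVP in the gas phase is 6.9 kcal/mol higher than counted from the separated molecules. One caution: in a basis of this size each partner borrows the other's basis functions once the two are close, which lowers the complex and the transition state by a few kcal/mol against the separated molecules (basis-set superposition).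

Next I keep the geometries and change the method. The barrier in electronic energy above the separated molecules in the gas phase, always with the saddle point and the minima on both sides as optimised at B3LYP-D3(BJ)/def2-SVP, comes to 16.4 kcal/mol at B3LYP-D3(BJ)/def2-SVP, 22.5 kcal/mol at B3LYP-D3(BJ)/def2-TZVP, 24.4 kcal/mol at M06-2X/def2-TZVP, 14.9 kcal/mol at PBE0-D3(BJ)/def2-SVP and 23.7 kcal/mol at ωB97M-V/def2-TZVP. I take the shifts one at a time. With the same functional, from B3LYP-D3(BJ)/def2-SVP to B3LYP-D3(BJ)/def2-TZVP//B3LYP-D3(BJ)/def2-SVP the barrier, counted from the separated molecules, rises by 6.1 kcal/mol; both barriers are in electronic energy in the gas phase. With another functional and another basis, from B3LYP-D3(BJ)/def2-SVP to M06-2X/def2-TZVP//B3LYP-D3(BJ)/def2-SVP the barrier, counted from the separated molecules, rises by 8.0 kcal/mol; both barriers are in electronic energy in the gas phase. With the same basis and another functional, from B3LYP-D3(BJ)/def2-SVP to PBE0-D3(BJ)/def2-SVP//B3LYP-D3(BJ)/def2-SVP the barrier, counted from the separated molecules, falls by 1.5 kcal/mol; both barriers are in electronic energy in the gas phase.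

That leaves the end of the path. The two sides have a -27.7 kcal/mol reaction energy at ωB97M-V/def2-TZVP//B3LYP-D3(BJ)/def2-SVP in the gas phase, in electronic energy, between the separate, relaxed molecules of the two sides. The blind forecast of -13.0 kcal/mol for the reaction energy in electronic energy between the separate, relaxed molecules of the two sides at ωB97M-V/def2-TZVP//B3LYP-D3(BJ)/def2-SVP in the gas phase lies 14.7 kcal/mol over the calculated value. The path has a -22.6 kcal/mol reaction energy at ωB97M-V/def2-TZVP//B3LYP-D3(BJ)/def2-SVP in the gas phase, in electronic energy, between the minima at the two ends of the path. The same minima have a -19.5 kcal/mol reaction energy at B3LYP-D3(BJ)/def2-SVP in the gas phase, in electronic energy, between the minima at the two ends of the path.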